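`COc1ccccc1[C:3]#[C:7][CH2:8][O:5][S:4]C`

Question: what does exchanging the 2-methoxyphenyl group on C3 for a 2-chlorophenyl group do to the barrier and the transition state of the step `COc1ccccc1[C:3]#[C:7][CH2:8][O:5][S:4]C>>COc1ccccc1[C:3](=[C:7]=[CH2:8])[S@:4](C)=[O:5]`?

In `COc1ccccc1[C:3]#[C:7][CH2:8][O:5][S:4]C` an aryl ring stands on C3, one end of a triple bond to C7. C7 carries the methylene carbon C8, C8 carries O5, and O5 carries S4 with its methyl group. The aryl ring has its methoxy group on the position beside the carbon bound to C3. In `C[S:4][O:5][CH2:8][C:7]#[C:3]c1ccccc1Cl` a chlorine takes that place, and nothing else differs. The change therefore lies on the ring that C3 bears, an atom that gains a bond, and outside the set of reacting atoms itself. As drawn, C3-S4 forms and C8-O5 breaks, and the reacting atoms make up a ring of five atoms at the transition state.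

The forecaster reasoned that C3 would act as the electron-rich partner and give electrons to sulfur, which is probably mistaken, as in this kind of shift the sulfur lone pair is usually taken to be the donor to the alkyne carbon. On the forecaster's premise, anything that enriches C3 should ease the transition state, and anything that drains it should hamper it. A methoxy group in the ortho position was thought to feed electrons toward C3. The forecaster judged chlorine a net withdrawer that would make the alkyne a poorer donor. The forecaster concluded that the 2-methoxyphenyl member would have the lower barrier, and it also guessed the size of the gap.

Throughout, barriers are counted from the minimum at the reactant end of the path; unless something else is named they are given in electronic energy, in the gas phase, at ωB97M-V/def2-TZVP//B3LYP-D3(BJ)/def2-SVP. The blind forecast that the 2-methoxyphenyl member would have the lower barrier holds: the barrier in electronic energy above the minimum at the reactant end of the path at ωB97M-V/def2-TZVP//B3LYP-D3(BJ)/def2-SVP in the gas phase for the 2-methoxyphenyl member, 21.7 kcal/mol, is lower than that for the 2-chlorophenyl member, 23.8 kcal/mol. In the calculation, the barrier in electronic energy above the minimum at the reactant end of the path at ωB97M-V/def2-TZVP//B3LYP-D3(BJ)/def2-SVP in the gas phase of the 2-methoxyphenyl member lies 2.1 kcal/mol below that of the 2-chlorophenyl member. On the size of that gap, the blind forecast of 1.5 kcal/mol for the gap by which the 2-methoxyphenyl member would lie below the other, both barriers taken in electronic energy above the minimum at the reactant end of the path at ωB97M-V/def2-TZVP//B3LYP-D3(BJ)/def2-SVP in the gas phase, came out 0.6 kcal/mol too small, which counts as a hit.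

Now the two transition states, bond by bond. Here by bond order is meant the Wiberg bond order in the IAO basis, by charge the IAO charge, at B3LYP-D3(BJ)/def2-SVP. The exchanged group hangs on the ring at C3, and the bond to take up now is C3-S4, the new bond at that atom. The calculation finds that the share of its change in bond order that C3-S4 has made at the transition state of the 2-chlorophenyl member, 44%, is smaller than that at the transition state of the 2-methoxyphenyl member, 71%. Then comes the bond at the other end of the reacting atoms, C8-O5: the share of its change in bond order that C8-O5 has made at the transition state of the 2-chlorophenyl member, 61%, is larger than that at the transition state of the 2-methoxyphenyl member, 43%. Within the 2-methoxyphenyl member, C3-S4 is further along than C8-O5 at the transition state of the 2-methoxyphenyl member. As for the place of the saddle point on the path, the transition state is central in both members.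

The atoms of the two bonds come next, each with its charge. At the forming bond, the charge on C3 at the transition state of the 2-chlorophenyl member, -0.08 e, is more positive than that at the transition state of the 2-methoxyphenyl member, -0.12 e, and the charge on S4 at the transition state of the 2-chlorophenyl member, 0.70 e, is more negative than that at the transition state of the 2-methoxyphenyl member, 0.78 e. At the breaking bond, the charge on C8 at the transition state of the 2-chlorophenyl member, -0.17 e, is more negative than that at the transition state of the 2-methoxyphenyl member, -0.11 e, and the charge on O5 at the transition state of the 2-chlorophenyl member, -0.67 e, and that at the transition state of the 2-methoxyphenyl member, -0.65 e, are about the same.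

For where the step ends, the reaction energy in electronic energy between the minima at the two ends of the path at ωB97M-V/def2-TZVP//B3LYP-D3(BJ)/def2-SVP in the gas phase for the 2-chlorophenyl member, -1.3 kcal/mol, is lower than that for the 2-methoxyphenyl member, -0.2 kcal/mol.

The method of the geometries gives its own figures as well. The first member shows a barrier for the 2-methoxyphenyl member of 22.7 kcal/mol in electronic energy above the minimum at the reactant end of the path at B3LYP-D3(BJ)/def2-SVP in the gas phase. Beside it stands a barrier for the 2-chlorophenyl member of 22.7 kcal/mol in electronic energy above the minimum at the reactant end of the path at B3LYP-D3(BJ)/def2-SVP in the gas phase.

Does the progress of C3-S4 at the transition state go along with the barrier in this pair?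

In this pair the lower barrier in electronic energy above the minimum at the reactant end of the path at ωB97M-V/def2-TZVP//B3LYP-D3(BJ)/def2-SVP in the gas phase goes with the larger share of its change in bond order that C3-S4 has made at the transition state.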